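Look at the structures with me first: `CO/[CH:5]=[CH:8]/[CH:9]=[CH:3]\[CH:10]=[C:2](\F)[CH3:1]>>CO[CH2:5]/[CH:8]=[CH:9]\[CH:3]=[CH:10]/[C:2](F)=[CH2:1]`. C5 carries the methoxy group. C2 carries the fluorine and is bonded to the methyl carbon C1, which holds H1. Between C2 and C5 run C10, C3, C9 and C8. What has to change? The C1-H1 bond breaks and the C5-H1 bond forms. In the drawing C1-C2 rises to a double bond, C2-C10 drops to a single bond, C10-C3 rises to a double bond, C3-C9 drops to a single bond, C9-C8 rises to a double bond and C8-C5 drops to a single bond.

As drawn, from left to right, this step is a [1,7]-sigmatropic hydrogen shift.

How hard should that be? The forecaster reasoned, mistakenly, that the methoxy group would make C5 a good hydrogen acceptor (in an enol ether the oxygen makes the far carbon of the double bond, here C8, the better proton acceptor). It thought that the fluorine would polarize the C1 hydrogens toward acidity, and that this pairing should lower the barrier. The forecaster expected a cost from twisting the chain out of its planar minimum, and it expected a further cost from partial loss of conjugation.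

And where should the step end? The forecaster argued that the alkene at C2 and the enol-ether double bond at C5 would both be stabilizing in the reactant. It reasoned that the product would trade these for a terminal fluoroalkene and a saturated methoxy-bearing carbon, so the product should lie uphill.

Now to the calculation. Barriers are counted from the reactant at its lowest located minimum; unless something else is named they are given in electronic energy, in the gas phase, at ωB97M-V/def2-TZVP//B3LYP-D3(BJ)/def2-SVP. How high is the saddle point? The calculation finds a barrier in electronic energy above the reactant at its lowest located minimum at ωB97M-V/def2-TZVP//B3LYP-D3(BJ)/def2-SVP in the gas phase that comes to 35.2 kcal/mol. The blind forecast of 24.0 kcal/mol for the barrier in electronic energy above the reactant at its lowest located minimum at ωB97M-V/def2-TZVP//B3LYP-D3(BJ)/def2-SVP in the gas phase lies 11.2 kcal/mol under the calculated value.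

That figure is bare electronic energy, so what happens as you move to the other kinds? Zero-point energy is the vibrational energy that a molecule retains even in its lowest vibrational state. With it included, you arrive at a barrier in electronic energy with zero-point energy above the reactant at its lowest located minimum at ωB97M-V/def2-TZVP//B3LYP-D3(BJ)/def2-SVP in the gas phase that comes to 32.2 kcal/mol. Enthalpy gives a barrier in enthalpy above the reactant at its lowest located minimum at ωB97M-V/def2-TZVP//B3LYP-D3(BJ)/def2-SVP in the gas phase that comes to 31.3 kcal/mol. Free energy brings a barrier in free energy (harmonic, 1 atm) above the reactant at its lowest located minimum at ωB97M-V/def2-TZVP//B3LYP-D3(BJ)/def2-SVP in the gas phase that comes to 33.8 kcal/mol. Treating the low modes apart brings you to a barrier in free energy (low modes after Grimme, 1 atm) above the reactant at its lowest located minimum at ωB97M-V/def2-TZVP//B3LYP-D3(BJ)/def2-SVP in the gas phase that comes to 33.2 kcal/mol. The standard state comes last: you have a barrier in free energy (harmonic, 1 M) above the reactant at its lowest located minimum at ωB97M-V/def2-TZVP//B3LYP-D3(BJ)/def2-SVP in the gas phase that comes to 33.8 kcal/mol, and beside it a barrier in free energy (low modes after Grimme, 1 M) above the reactant at its lowest located minimum at ωB97M-V/def2-TZVP//B3LYP-D3(BJ)/def2-SVP in the gas phase that comes to 33.2 kcal/mol.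

Now hold the geometries and change the level. Keeping the structures of the saddle point and of the minima on both sides as B3LYP-D3(BJ)/def2-SVP gave them, the barrier in electronic energy above the reactant at its lowest located minimum in the gas phase is 29.7 kcal/mol at B3LYP-D3(BJ)/def2-SVP, 31.3 kcal/mol at B3LYP-D3(BJ)/def2-TZVP, 34.7 kcal/mol at M06-2X/def2-TZVP, 33.5 kcal/mol at ωB97X-D/def2-TZVP and 35.2 kcal/mol at ωB97M-V/def2-TZVP. How far does each sit from the geometry's own level? For the first of them, set against B3LYP-D3(BJ)/def2-SVP, B3LYP-D3(BJ)/def2-TZVP//B3LYP-D3(BJ)/def2-SVP raises the barrier, counted from the reactant at its lowest located minimum, by 1.6 kcal/mol, both in electronic energy in the gas phase. In the same way, set against B3LYP-D3(BJ)/def2-SVP, M06-2X/def2-TZVP//B3LYP-D3(BJ)/def2-SVP raises the barrier, counted from the reactant at its lowest located minimum, by 5.0 kcal/mol, both in electronic energy in the gas phase. And for the remaining comparison, set against B3LYP-D3(BJ)/def2-SVP, ωB97X-D/def2-TZVP//B3LYP-D3(BJ)/def2-SVP raises the barrier, counted from the reactant at its lowest located minimum, by 3.8 kcal/mol, both in electronic energy in the gas phase.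

Where does the step lead? The path ends on a reaction energy in electronic energy between the minima at the two ends of the path at ωB97M-V/def2-TZVP//B3LYP-D3(BJ)/def2-SVP in the gas phase that comes to 6.7 kcal/mol. The geometry's own level has a reaction energy in electronic energy between the minima at the two ends of the path at B3LYP-D3(BJ)/def2-SVP in the gas phase that comes to 8.8 kcal/mol. The separate molecules show a reaction energy in electronic energy between the separate, relaxed molecules of the two sides at ωB97M-V/def2-TZVP//B3LYP-D3(BJ)/def2-SVP in the gas phase that comes to 11.3 kcal/mol. The blind forecast of 4.0 kcal/mol for the reaction energy in electronic energy between the separate, relaxed molecules of the two sides at ωB97M-V/def2-TZVP//B3LYP-D3(BJ)/def2-SVP in the gas phase lies 7.3 kcal/mol under the calculated value.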